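`C[c:9]1[n:5][n:6](C(F)(F)F)[c:3](=O)[o:8]1`

A methyl group sits on C9 and a trifluoromethyl group on N6, and C3 carries a doubly bonded exocyclic oxygen. In the ring, O8 joins C3 to C9 and N5 joins C9 to N6. The step as drawn is `C[c:9]1[n:5][n:6](C(F)(F)F)[c:3](=O)[o:8]1>>C[C:9]#[N+:5][N-:6]C(F)(F)F.O=[C:3]=[O:8]`. As drawn, from left to right, this step is a loss of carbon dioxide from a 1,3,4-oxadiazol-2(3H)-one to a nitrile imine. Two bonds break, C9-O8 and N6-C3. On the right of the arrow, C9 and N5 share a triple bond and C3 and O8 a double bond, and the methyl group stays on C9 while the trifluoromethyl group stays on N6.

From the structures alone, a forecaster would treat the two breaking bonds as unequal. The forecaster reasoned that N6-C3 would be stiff, since the nitrogen lone pair should delocalize into the carbonyl as in an amide. It reasoned that C9-O8 would enjoy only weak enol-ether-like conjugation. The forecaster thought that stretching C9-O8 would let C9 begin to develop its nitrile character, with mild stabilization from the methyl group. The trifluoromethyl group should pull density from N6 and trim that donation somewhat, but the forecaster judged the carbamate bond the stronger of the two. C9-O8 was expected to lengthen first, and N6-C3 should follow. Both changes were expected within a single transition state, with no discrete intermediate between them. The forecaster argued that the nitrile imine would be a high-energy dipole, so the breakup should be strongly endothermic. The transition state should then lie late. The barrier should exceed the reaction energy.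

Following the path needs two conventions. Here barriers are counted from the minimum at the reactant end of the path; unless something else is named they are given in electronic energy, in the gas phase, at B3LYP-D3(BJ)/def2-SVP. Likewise, bond orders are Wiberg bond orders in the IAO basis and charges are IAO charges.

The atoms to watch are those of C9-O8 and N6-C3: 2% into the stretch of the path in which the bonds change, the electronic energy at B3LYP-D3(BJ)/def2-SVP in the gas phase stands at 5.4 kcal/mol above the minimum at the reactant end of the path; C9-O8 is 1.45 Å long (bond order 0.98), N6-C3 is 1.44 Å long (1.02).

Where does the transition state lie? The transition state comes at 57% of the stretch of the path in which the bonds change. The blind forecast that the transition state would be late holds: judged by how far the bond changes have come, the transition state is late.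

Its height comes next. The calculation finds a barrier in electronic energy above the minimum at the reactant end of the path at B3LYP-D3(BJ)/def2-SVP in the gas phase that comes to 50.2 kcal/mol. Next to it stands a barrier in electronic energy above the minimum at the reactant end of the path at ωB97M-V/def2-TZVP//B3LYP-D3(BJ)/def2-SVP in the gas phase that comes to 54.4 kcal/mol. On the height of the climb, the blind forecast of 40.0 kcal/mol for the barrier in electronic energy above the minimum at the reactant end of the path at B3LYP-D3(BJ)/def2-SVP in the gas phase came out 10.2 kcal/mol too low.

Do C9-O8 and N6-C3 change together or one after the other? C9-O8 reaches half of its change at 35% of the stretch of the path in which the bonds change; N6-C3 reaches half of its change at 48% of that stretch. The blind forecast that C9-O8 would change before N6-C3 along the path has the numbers leaning its way: they put C9-O8 ahead, though not by enough on every measure for a firm call. The forecast that the path would run in one stage holds: the path runs in one stage.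

The atoms to watch once more are those of C9-O8 and N6-C3: 99% into the stretch of the path in which the bonds change, the electronic energy at B3LYP-D3(BJ)/def2-SVP in the gas phase stands at 39.7 kcal/mol above the minimum at the reactant end of the path; C9-O8 is 2.61 Å long (bond order 0.01), N6-C3 is 2.28 Å long (0.10). The point at 99% of that stretch is not the path's end: its energy stands 9.9 kcal/mol above the minimum at the product end of the path. Across the step the calculation gives a reaction energy in electronic energy between the minima at the two ends of the path at B3LYP-D3(BJ)/def2-SVP in the gas phase that comes to 29.8 kcal/mol.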